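In `C[C:7]1=[N+:2]([O-:6])CCC1.C/[CH:3]=[CH:9]/C(F)(F)F>>C[C@:7]12CCC[N:2]1[O:6][C@@H:9](C(F)(F)F)[C@@H:3]2C` two bonds have to be made, C7-C3 and O6-C9. C7-N2 drops to a single bond, and C3-C9 drops to a single bond. C7, N2 and O6 belong to `C[C:7]1=[N+:2]([O-:6])CCC1`, where C7 and N2 stand in a ring of five atoms, and O6 is bonded to N2 and carries the negative formal charge. C3 and C9 are the two ends of the double bond in the partner.

Two reactions stand side by side: the trifluoromethyl member has the partner `C/[CH:3]=[CH:9]/C(F)(F)F`, the methyl member has the partner `C/[CH:3]=[CH:9]/C`. The group on C9 is all that differs. It stands directly on an atom that gains a bond. C3 carries a methyl group in both members.

What does this swap do to the barrier? And what does it do to the two new bonds and to the end of the step? What follows is electronic energy at ωB97M-V/def2-TZVP on geometries from B3LYP-D3(BJ)/def2-SVP in the gas phase, with each barrier counted from the separated molecules, wherever nothing else is named. In the calculation, going from the methyl member to the trifluoromethyl member lowers the barrier in electronic energy above the separated molecules at ωB97M-V/def2-TZVP//B3LYP-D3(BJ)/def2-SVP in the gas phase by 3.3 kcal/mol, from 20.0 kcal/mol to 16.7 kcal/mol.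

Next come the transition states. At that of the methyl member the reacting atoms form a ring of five atoms; that of the trifluoromethyl member is exo. Endo and exo go by the alkene's methyl group here, and not by the group that is varied.

The group sits on C9. The bond to ask about now is O6-C9. Has it come as far with a trifluoromethyl group on C9 as with a methyl group? And has C7-C3, at the other end of the double bond, come as far in one member as in the other? By bond order is meant the Wiberg bond order in the IAO basis, at B3LYP-D3(BJ)/def2-SVP. The calculation finds that the two members are about the same in the mean share of their change in bond order that the two forming bonds have made, the share of its change in bond order that C7-C3 has made and the share of its change in bond order that O6-C9 has made, all at the transition state.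

Which of the two new bonds has come further within the methyl member? At the transition state of the methyl member, C7-C3 and O6-C9 are about equally far along.

How evenly do the bonds change in each member? In the optimised structures, the synchronicity at the transition state of the methyl member, 0.98, is larger than that at the transition state of the trifluoromethyl member, 0.92.

Where does the step end? In both products a new ring of five atoms, N2, O6, C9, C3 and C7, shares C7-N2 with the old ring. By the computed energies, the reaction energy in electronic energy between the separate, relaxed molecules of the two sides at ωB97M-V/def2-TZVP//B3LYP-D3(BJ)/def2-SVP in the gas phase for the trifluoromethyl member, -28.7 kcal/mol, is higher than that for the methyl member, -30.6 kcal/mol.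

What do the two barriers look like with the method that supplied the geometries? Computed that way, the barrier in electronic energy above the separated molecules at B3LYP-D3(BJ)/def2-SVP in the gas phase for the methyl member, 14.6 kcal/mol, is higher than that for the trifluoromethyl member, 10.4 kcal/mol.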